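Bonds to make and break, from `FC(F)(F)c1ccc([C:8]([CH:3]=[C:1]=[O:6])=[O:9])cc1.[CH2:7]=[O:5]>>FC(F)(F)c1ccc([C:8]2=[CH:3][C:1](=[O:6])[O:5][CH2:7][O:9]2)cc1`: O9-C7 and C1-O5 form, and O9-C8, C3-C1 and C7-O5 each drops to a single bond. The step drawn here, read from left to right, is a [4+2] cycloaddition of an alpha-oxoketene with a carbonyl compound to a 1,3-dioxin-4-one.

The left side holds two molecules. In the first, C1 is the central carbon of the ketene unit, double-bonded to both O6 and C3. C3 carries one hydrogen and a single bond to C8, the carbonyl carbon, whose double bond goes to O9. C8 also bears a benzene ring, and the trifluoromethyl group stands para to C8 on that ring. The second molecule is formaldehyde: C7 carries two hydrogens and a double bond to O5.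

The right side is one molecule, built on a six-membered ring of C8, C3, C1, O5, C7 and O9: four carbons and two oxygens. Each new bond joins a carbon of one molecule to an oxygen of the other: O9 of the ketene bonds to C7 of formaldehyde, and O5 of formaldehyde bonds to C1 of the ketene. C7 is now a methylene carbon with an oxygen on either side, O5 and O9. C8-C3 rises to a double bond, the one carbon-carbon double bond of the ring. C8 sits in that double bond with O9 and the benzene ring as its other two neighbours. C1 is the ring's carbonyl carbon, with O6 outside the ring and C3 and O5 as ring neighbours.

Each reaction energy is taken between the separate, relaxed molecules of the two sides; the energies are electronic, in the gas phase; the two levels differ in how the energy is computed, not in the structures: the geometries are those of B3LYP-D3(BJ)/def2-SVP. The reaction energy of this step is -37.7 kcal/mol at M06-2X/def2-TZVP, -34.9 kcal/mol at ωB97M-V/def2-TZVP: the reaction energy shifts by +2.8 kcal/mol. Within the class, over 473 counted steps, the median shift is +1.9 kcal/mol, with eight of ten between +1.2 kcal/mol and +2.5 kcal/mol; among those counted, this step lies over that span. With a further step of this class in hand, the estimate of the reaction energy at ωB97M-V/def2-TZVP is the value at M06-2X/def2-TZVP plus 1.9 kcal/mol, allowing 0.7 kcal/mol (how far that span reaches from its median); such a margin covers the move from one level to the other and says nothing of the error left at the second. This step by the rule: -37.7 kcal/mol plus 1.9 kcal/mol comes to -35.8 kcal/mol, where ωB97M-V/def2-TZVP gives -34.9 kcal/mol, a gap of 0.9 kcal/mol, outside the margin.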